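`O(c1ccc([C@@H]2C[CH2:6][N:5]([CH2:2]2)[C:7](=[O:1])[C:4](=O)[NH2:3])cc1OC1CCCC1)C`

The part that moves is the bond C7-N5, and your question is what it costs to turn it. Here is the whole molecule: `O(c1ccc([C@@H]2C[CH2:6][N:5]([CH2:2]2)[C:7](=[O:1])[C:4](=O)[NH2:3])cc1OC1CCCC1)C`

The motion is a rotation about the carbon-nitrogen bond in a tertiary amide. Read the drawing outward from that bond: C7 carries O1 and C4, C4 is the second carbonyl carbon and ends the chain in a primary amide at N3, and N5 sits in a five-membered ring through C6 and C2. The ring carbon next to C2 holds a benzene ring bearing a methoxy group and a cyclopentyloxy group. In the form it leaves C6 stands on the side of O1, and in the form it reaches C2 does. Every figure below comes from the same place. Both geometries and energies are those of the neural network potential OrbMol v2.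

Working from a note on the starting form, the drawing and the kind of step, with no number in hand, the forecaster reasoned that turning the bond would break the donation of the nitrogen lone pair into the C7 carbonyl, and that the barrier would be mainly the price of that lost resonance. The end forms differed only in which ring methylene faced O1, so the forecaster took them to be nearly equal in energy, with the remote aryl and cyclopentyl ether groups playing almost no part. The carbonyl at C4, the forecaster thought, would pull electrons from C7 and push the barrier up. Against that stood the repelling carbonyl dipoles and a crowded, twisted start with C4 pressed against a ring methylene, which would weaken the conjugation and bring the barrier down, while the five-membered ring, a good donor that held its substituents back, would help the planar form a little. At the saddle point the forecaster pictured N5 pyramidalised with its lone pair roughly in the acyl plane, where the amide hydrogen on N3 could reach toward it and give some stabilisation in the gas phase. On balance the forecaster settled on a barrier slightly below that of an ordinary tertiary amide, and on an axis stretched to nearly a single-bond length.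

Now the calculation. The scale is gas-phase electronic energy, from the starting minimum. The turn demands a climb of 20.2 kcal/mol to the saddle point. The path began from one initial conformer. Set that beside the forecast: the guess for the barrier, 15.5 kcal/mol, came out 4.7 kcal/mol too low. The end lies at -0.3 kcal/mol against the start, which counts as level.

Next, follow the axis from end to end. C7-N5 is 1.34 Å in the form it leaves, 1.41 Å at the transition state and 1.34 Å in the form it reaches. On the axis at the transition state the forecaster offered 1.45 Å, which is 0.04 Å too long.

Now watch the ring carbons travel around it. The torsion O1-C7-N5-C6 runs from about 5° in the form it leaves to 61° at the saddle point and to about 175° in the form it reaches. The torsion O1-C7-N5-C2 reads -59° in the transition structure, against about 180° in the form it leaves and about -5° in the form it reaches. At the saddle point both groups on N5 lean toward O1, one on each face of the carbonyl plane.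

Then look at the atoms nearby. At the saddle point the angle sum at N5 comes to about 335°; it is 360° in the form it leaves and 360° in the form it reaches. In the form it leaves C7-O1 is 1.23 Å, at the transition state 1.20 Å, in the form it reaches 1.23 Å. The departure from flat about C7-C4 reads about 0° at the saddle point, against about 15° in the form it leaves and about 10° in the form it reaches.

A further route belongs in the picture. Only one of the two paths over the top was computed. A last word concerns where these energies come from. OrbMol v2 approximates ωB97M-V in def2-TZVPD.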